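How high is the barrier for this step, and what does its transition state look like: `CC(C)[CH2:3][C:1](=O)[N:5]=[N+:7]=[N-:2]>>CC(C)[CH2:3][N:5]=[C:1]=O.[N:7]#[N:2]`?

On seeing these structures the forecaster thought of a Curtius rearrangement, with the isocyanate and dinitrogen appearing in a single step. C3 would migrate from C1 to N5, and N7 and N2 would leave as dinitrogen.

Let us read the drawing with the same eyes. In `CC(C)[CH2:3][C:1](=O)[N:5]=[N+:7]=[N-:2]` an isopropyl group is bonded to the methylene carbon C3, and C3 is bonded to the carbonyl carbon C1. C1 also carries N5, and the azide chain runs from N5 through N7 to N2. In `CC(C)[CH2:3][N:5]=[C:1]=O` C3 is bonded to N5, and C1 stands between N5 and the oxygen. The remaining two nitrogens leave as `[N:7]#[N:2]`. One bond forms and two break: C3-N5 forms, C3-C1 breaks and N5-N7 breaks.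

The forecaster reasoned that a primary carbon like C3 would be a weak migrating group. Dinitrogen should be a good leaving group. The forecaster judged the barrier from that pairing of a good leaving group with a weak migrating group. The forecaster argued that losing so stable a molecule would release much energy. The transition state should then come early and should look like the acyl azide. C3-C1 should be stretched moderately at that point. The forecaster thought the migration and the nitrogen loss were coupled, so N5-N7 should also be lengthened and should remain unbroken.

Now let us see what the calculation finds, taking one question at a time. The transition state has a single imaginary frequency of 534i cm-1, and the path runs in one stage. As a convention, barriers are counted from the minimum at the reactant end of the path; unless something else is named they are given in electronic energy, in the gas phase, at ωB97M-V/def2-TZVP//B3LYP-D3(BJ)/def2-SVP. For this step the calculation gives a barrier of 26.9 kcal/mol in electronic energy above the minimum at the reactant end of the path at ωB97M-V/def2-TZVP//B3LYP-D3(BJ)/def2-SVP in the gas phase. The blind forecast of 28.0 kcal/mol for the barrier in electronic energy above the minimum at the reactant end of the path at ωB97M-V/def2-TZVP//B3LYP-D3(BJ)/def2-SVP in the gas phase lies 1.1 kcal/mol over the calculated value and counts as a hit. The step as a whole comes with a reaction energy in electronic energy between the minima at the two ends of the path at ωB97M-V/def2-TZVP//B3LYP-D3(BJ)/def2-SVP in the gas phase that comes to -53.3 kcal/mol.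

Take next the bond that C3 leaves. The optimised structures have C3-C1 at 1.51 Å at the reactant end of the path and C3-C1 at 1.59 Å at the transition state. The forecast of 1.90 Å for C3-C1 is 0.31 Å longer than the calculated value.

Now the bond to the departing nitrogen. Here the structures have N5-N7 at 1.24 Å at the reactant end of the path and N5-N7 at 1.81 Å at the transition state. The forecast of 1.70 Å for N5-N7 is 0.11 Å shorter than the calculated value and counts as a hit. The new bond has C3-N5 at 2.18 Å and C3-N5 at 1.43 Å at the product end of the path.

To see how far each change has come, we need one more convention: the bond orders are of Wiberg's kind, in the IAO basis and the charges are IAO charges, at B3LYP-D3(BJ)/def2-SVP. For the two breaking bonds, the bond order of N5-N7 at the transition state, 0.46, is smaller than that of C3-C1, 0.78. The two remaining bonds show a C1-N5 bond order of 1.45 at the transition state and an N7-N2 bond order of 2.88. The departing nitrogen carries a charge of 0.36 e on N7 at the reactant end of the path and a charge of 0.14 e on N7 at the transition state. Of the stretching of the three forming and breaking bonds in the imaginary mode, N5-N7 makes up 74%. As for the sequence, along the path C3-N5 lags behind N5-N7, and along the path C3-C1 lags behind N5-N7. Bond by bond, C3-N5 stands at 16% of its change in bond order at the transition state, and C3-C1 stands at 21% of its change in bond order. N5-N7 stands at 68% of its change in bond order. On average the three forming and breaking bonds stand at 35% of their change in bond order. The blind forecast that the transition state would be early holds: the transition state is early.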